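The forecaster thought first of the two methyl groups and the cyano group in `C/[CH:1]=[CH:3]/C.N#Cc1cccc([C:6](=[O:9])[O:4][OH:10])c1>>C[C@H:1]1[C@H:3](C)[O:10]1.N#Cc1cccc([C:6]([OH:9])=[O:4])c1`. As drawn, from left to right, this step is an epoxidation of an alkene by a peracid (the Prilezhaev reaction). Partner A is `C/[CH:1]=[CH:3]/C`, which bears C1 and C3, and partner B is `N#Cc1cccc([C:6](=[O:9])[O:4][OH:10])c1`, which bears H10, O4, C6, O9 and O10.

Which bonds have to change? As drawn, C1-O10, C3-O10 and H10-O9 form, while O10-H10 and O10-O4 break. The oxygen O10 ends up in the new ring with C1 and C3, and H10 ends up on O9. The drawing also shows C1-C3 dropping to a single bond, C6-O9 dropping to a single bond and O4-C6 rising to a double bond. One methyl group stands on each of C1 and C3, and the cyano group stands on the benzene ring of the acid.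

How high should the barrier be? The forecaster judged the alkene to be moderately electron-rich. It reasoned that the methyl groups would raise the pi orbital of the alkene and ease the barrier somewhat. It reasoned that the cyano group would draw electron density through the ring. That pull should make O10 more electrophilic and the leaving group better. The forecaster concluded that the two effects should bring the barrier under that of an unactivated alkene with an unactivated peracid.

What should the transition state look like? The forecaster pictured C1-O10 as still long at that point. It expected O10-H10 to be only slightly stretched. The forecaster concluded that the geometry should be that of an early transition state.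

What does the calculation give for the barrier? For the energies, unless something else is named, barriers are counted from the separated molecules and given in electronic energy with zero-point energy, in the gas phase, at ωB97M-V/def2-TZVP//B3LYP-D3(BJ)/def2-SVP. Across the methods, one set of structures, the saddle point and the minima on both sides as optimised at B3LYP-D3(BJ)/def2-SVP, gives a barrier in electronic energy with zero-point energy above the separated molecules in the gas phase of 7.8 kcal/mol at B3LYP-D3(BJ)/def2-SVP, 10.1 kcal/mol at B3LYP/6-31G(d), 12.4 kcal/mol at PBE0-D3(BJ)/def2-TZVP, 15.5 kcal/mol at ωB97X-D/6-311+G(d,p) and 18.1 kcal/mol at ωB97M-V/def2-TZVP. The blind forecast of 14.0 kcal/mol for the barrier in electronic energy with zero-point energy above the separated molecules at ωB97M-V/def2-TZVP//B3LYP-D3(BJ)/def2-SVP in the gas phase turned out 4.1 kcal/mol too low.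

Where does the whole step end in energy? The calculation arrives at a reaction energy that comes to -52.1 kcal/mol in electronic energy with zero-point energy between the separate, relaxed molecules of the two sides at ωB97M-V/def2-TZVP//B3LYP-D3(BJ)/def2-SVP in the gas phase.

What does reaching the transition state cost each partner? The electronic distortion energy of partner B at B3LYP-D3(BJ)/def2-SVP in the gas phase, 24.1 kcal/mol, is larger than that of partner A, 1.1 kcal/mol. Next comes an electronic interaction energy of -17.5 kcal/mol between the two distorted partners at the transition state at B3LYP-D3(BJ)/def2-SVP in the gas phase.

Which pair of frontier orbitals lies closer? The gap from the HOMO of partner B to the LUMO of partner A at B3LYP-D3(BJ)/def2-SVP, 8.6 eV, is larger than the gap from the HOMO of partner A to the LUMO of partner B at B3LYP-D3(BJ)/def2-SVP, 4.1 eV.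

Where do the electrons go? For everything that follows on bonds and atoms, bond orders are Wiberg bond orders in the IAO basis and charges are IAO charges, at B3LYP-D3(BJ)/def2-SVP. Between the two molecules, partner A has given up 0.34 e of charge at the transition state. The alkene side shows a charge of -0.14 e on C1 at the reactant end of the path and then a charge of -0.04 e on C1 at the transition state. The acid side shows a charge of -0.16 e on O4 at the reactant end of the path and then a charge of -0.33 e on O4 at the transition state.

How long are the changing bonds at the transition state? The optimised structure has a C1-O10 distance of 2.14 Å. The forecast of 2.05 Å for C1-O10 turned out 0.09 Å too short, which counts as a hit. Beside it stands a C3-O10 distance of 2.11 Å, with an O10-O4 distance of 1.80 Å. The hydrogen on O10 starts with an O10-H10 distance of 0.99 Å at the reactant end of the path and then stands at an O10-H10 distance of 1.00 Å at the transition state. The forecast of 1.02 Å for O10-H10 turned out 0.02 Å too long, which counts as a hit.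

What do the bond orders say about the two bonds to the alkene carbons? Here the bond order of C1-O10 at the transition state, 0.26, and that of C3-O10, 0.27, are about the same. On the oxygen side, the bond order of O10-H10 at the transition state, 0.73, is larger than that of O10-O4, 0.54.

How far has each bond come? C1-O10 has covered 28% of the way to its product bond order at the transition state, and C3-O10 has covered 29% of the way to its product bond order. For the two bonds that break, O10-O4 has covered 44% of the way to its product bond order, while O10-H10 has covered 6% of the way to its product bond order. The new bond to O9 stands apart: H10-O9 has covered 13% of the way to its product bond order. On average the several forming and breaking bonds stand at 24% of their change in bond order, with a synchronicity of 0.70 at the transition state. The blind forecast that the transition state would be early holds: this is an early transition state.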